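The forecaster reasoned from `FC(F)[CH2:1][OH:8].C/[N:4]=[CH:3]/c1ccccc1Cl>>FC(F)[CH:1]=[O:8].C[NH:4][CH2:3]c1ccccc1Cl` that the difluoromethyl group on C1 would make H1 reluctant to leave as a hydride. The step drawn here, read from left to right, is an uncatalysed transfer of two hydrogens from an alcohol to an imine. Partner A is `[OH:8][CH2:1]C(F)F`, which bears C1, O8, H8 and H1, and partner B is `C/[N:4]=[CH:3]/c1ccccc1Cl`, which bears C3 and N4. Partner A carries the difluoromethyl group on C1, and partner B carries a methyl group on N4 and a chlorinated phenyl ring on C3. As drawn, H1-C3 and H8-N4 form, H1-C1 and O8-H8 break, C1-O8 rises to a double bond and C3-N4 drops to a single bond.

The forecaster assumed that H8 would travel from O8 to N4 as a proton while H1 would travel from C1 to C3 as a hydride. The forecaster thought that the ring on C3 should leave that carbon a moderate acceptor of hydride. The forecaster judged that the methyl group should leave N4 a reasonable acceptor of a proton. The forecaster reasoned that no metal or acid would be present to polarise the imine, and that the fluorines should push the barrier upward. The transfer of H8 should be the easier of the two, so H8-N4 should already be fairly short at the saddle point. The transfer of H1 should trail, and H1-C3 should still be stretched there. The forecaster concluded that the transition state should sit midway along the path, since the products would not be strongly stabilised and the hydride half would be hard.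

The optimised saddle point carries a single imaginary frequency of 765i cm-1. The path has a single stage. The bonds that form can be read against their end points, and the minimum on the product side has H1-C3 at 1.11 Å at the product end of the path, while the saddle point has H1-C3 at 1.52 Å at the transition state. The forecast of 1.40 Å for H1-C3 proved 0.12 Å too short. The second bond that forms comes to H8-N4 at 1.02 Å at the product end of the path, and the saddle point has H8-N4 at 1.08 Å at the transition state. The forecast of 1.25 Å for H8-N4 proved 0.17 Å too long. Of the bonds that break, one runs from H1-C1 at 1.11 Å at the reactant end of the path to H1-C1 at 1.29 Å at the transition state. The other runs from O8-H8 at 0.98 Å at the reactant end of the path to O8-H8 at 1.54 Å at the transition state.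

Distances alone give no common scale for four bonds of different kinds, and for that purpose by bond order is meant the Wiberg bond order in the IAO basis, by charge the IAO charge. The bond order of H1-C3 at the transition state, 0.34, is smaller than that of H8-N4, 0.71. The bond order of H1-C1 at the transition state, 0.56, is larger than that of O8-H8, 0.18. Between the heavy atoms, the saddle point has C1-O8 with a bond order of 1.36 at the transition state and C3-N4 with a bond order of 1.34. Around H8, O8-H8 stands at 78% of its change in bond order, and H8-N4 stands at 77% of its change in bond order. Around H1, H1-C1 stands at 40% of its change in bond order, and H1-C3 stands at 36% of its change in bond order. The four forming and breaking bonds have made 58% of their change in bond order on average, and the same structure has a synchronicity of 0.77 at the transition state. The blind forecast that the transition state would be central holds: the saddle point is central.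

Charge moves between the partners as well. Partner B has given up 0.06 e of charge at the transition state, and partner A has taken up 0.06 e of charge at the transition state. The hydrogen in transit between O8 and N4 carries a charge of 0.32 e on H8 at the reactant end of the path, and then a charge of 0.27 e on H8 at the transition state. The hydrogen in transit between C1 and C3 carries a charge of 0.11 e on H1 at the reactant end of the path, and then a charge of 0.07 e on H1 at the transition state.

What remains is the energy of this arrangement. For everything that comes in energy, energies are given in electronic energy at B3LYP-D3(BJ)/def2-SVP in the gas phase and a barrier is counted from the complex of the two partners, unless something else is named. The calculation places partner A with the HOMO of partner A at -7.9 eV at B3LYP-D3(BJ)/def2-SVP and the LUMO of partner A at 0.9 eV at B3LYP-D3(BJ)/def2-SVP. Partner B has the HOMO of partner B at -6.7 eV at B3LYP-D3(BJ)/def2-SVP and the LUMO of partner B at -1.6 eV at B3LYP-D3(BJ)/def2-SVP. These levels offer two pairings, and the gap from the HOMO of partner B to the LUMO of partner A at B3LYP-D3(BJ)/def2-SVP, 7.6 eV, is larger than the gap from the HOMO of partner A to the LUMO of partner B at B3LYP-D3(BJ)/def2-SVP, 6.4 eV. The cost of bringing each partner into its saddle-point geometry comes next, and the electronic distortion energy of partner B at B3LYP-D3(BJ)/def2-SVP in the gas phase, 10.9 kcal/mol, is smaller than that of partner A, 88.9 kcal/mol. Set against these two costs is an electronic interaction energy of -80.8 kcal/mol between the two distorted partners at the transition state at B3LYP-D3(BJ)/def2-SVP in the gas phase. Between the two ends of the path, the computed structures have a 7.3 kcal/mol reaction energy between the minima at the two ends of the path, in electronic energy at B3LYP-D3(BJ)/def2-SVP in the gas phase.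

The height of the step can be read at several levels on one set of structures. One evaluation of these structures has a 32.5 kcal/mol barrier above the complex of the two partners, in electronic energy at B3LYP/6-31G(d)//B3LYP-D3(BJ)/def2-SVP in the gas phase. A second has a 31.1 kcal/mol barrier above the complex of the two partners, in electronic energy at B3LYP-D3(BJ)/6-31G(d)//B3LYP-D3(BJ)/def2-SVP in the gas phase. A third has a 34.2 kcal/mol barrier above the complex of the two partners, in electronic energy at ωB97X-D/def2-SVP//B3LYP-D3(BJ)/def2-SVP in the gas phase. The level on which the structures were optimised has a 30.4 kcal/mol barrier above the complex of the two partners, in electronic energy at B3LYP-D3(BJ)/def2-SVP in the gas phase. The blind forecast of 35.0 kcal/mol for the barrier in electronic energy above the complex of the two partners at B3LYP-D3(BJ)/def2-SVP in the gas phase proved 4.6 kcal/mol too high.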